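The labelled reaction is `C[Si](C)(C)c1cc[c:5](-[c:4]2[n:3][o:7][c:9](=O)[o:1]2)cn1>>C[Si](C)(C)c1cc[c:5]([N:3]=[C:4]=[O:1])cn1.O=[C:9]=[O:7]`: C5-N3 forms, while C5-C4, N3-O7 and C9-O1 break. The reactant carries a five-membered ring on a pyridine ring, and the trimethylsilyl group stays untouched. In the five-membered ring, C4 is bonded to N3 and O1, C9 is bonded to O1 and O7, and N3 is bonded to O7. The ring carbon C5 leaves C4 and ends on N3. C4-O1 rises to a double bond in the isocyanate, and O7-C9 rises to a double bond in the carbon dioxide that departs.

The step drawn here, read from left to right, is a loss of carbon dioxide from a dioxazolone to an isocyanate (the Lossen type).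

How high is the saddle point of this step? And when one saddle point can be quoted as several numbers, what does each number count? For the energies, what follows is electronic energy at ωB97M-V/def2-TZVP on geometries from B3LYP-D3(BJ)/def2-SVP in the gas phase wherever nothing else is named, with each barrier counted from the reactant at its lowest located minimum. On that footing the step has a 44.9 kcal/mol barrier in electronic energy above the reactant at its lowest located minimum at ωB97M-V/def2-TZVP//B3LYP-D3(BJ)/def2-SVP in the gas phase.

What becomes of this number when the bare electronic energy gives way to other kinds of energy? The first kind along the way gives a 41.6 kcal/mol barrier in electronic energy with zero-point energy above the reactant at its lowest located minimum at ωB97M-V/def2-TZVP//B3LYP-D3(BJ)/def2-SVP in the gas phase. Then comes a 42.4 kcal/mol barrier in enthalpy above the reactant at its lowest located minimum at ωB97M-V/def2-TZVP//B3LYP-D3(BJ)/def2-SVP in the gas phase. Free energy follows, with a 40.2 kcal/mol barrier in free energy (harmonic, 1 atm) above the reactant at its lowest located minimum at ωB97M-V/def2-TZVP//B3LYP-D3(BJ)/def2-SVP in the gas phase. A different treatment of the low modes gives a 40.7 kcal/mol barrier in free energy (low modes after Grimme, 1 atm) above the reactant at its lowest located minimum at ωB97M-V/def2-TZVP//B3LYP-D3(BJ)/def2-SVP in the gas phase.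

What does the choice of standard state do? For a dissolved species, the standard state of a free energy is the reference concentration at which that species is taken to stand. The harmonic treatment on this footing gives a 40.2 kcal/mol barrier in free energy (harmonic, 1 M) above the reactant at its lowest located minimum at ωB97M-V/def2-TZVP//B3LYP-D3(BJ)/def2-SVP in the gas phase. The treatment of the low modes gives a 40.7 kcal/mol barrier in free energy (low modes after Grimme, 1 M) above the reactant at its lowest located minimum at ωB97M-V/def2-TZVP//B3LYP-D3(BJ)/def2-SVP in the gas phase.

What do other levels of theory give on the same geometries? With the saddle point and the minima on both sides kept as optimised at B3LYP-D3(BJ)/def2-SVP, the barrier in electronic energy above the reactant at its lowest located minimum in the gas phase comes to 42.0 kcal/mol at B3LYP-D3(BJ)/def2-SVP, 37.7 kcal/mol at B3LYP-D3(BJ)/def2-TZVP, 52.6 kcal/mol at M06-2X/6-31G(d) and 44.9 kcal/mol at ωB97M-V/def2-TZVP. Against the geometry's own level, one comparison runs this way: going from B3LYP-D3(BJ)/def2-SVP to B3LYP-D3(BJ)/def2-TZVP//B3LYP-D3(BJ)/def2-SVP, in electronic energy in the gas phase, lowers the barrier, counted from the reactant at its lowest located minimum, by 4.3 kcal/mol. The other comparison runs the opposite way: going from B3LYP-D3(BJ)/def2-SVP to M06-2X/6-31G(d)//B3LYP-D3(BJ)/def2-SVP, in electronic energy in the gas phase, raises the barrier, counted from the reactant at its lowest located minimum, by 10.6 kcal/mol.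

What does a surrounding continuum do to the barrier? For the first of two media, going from the gas phase to a conductor-like polarizable continuum model of acetonitrile at B3LYP-D3(BJ)/def2-SVP, in electronic energy, moves the barrier, counted from the reactant at its lowest located minimum, by 0.1 kcal/mol, which counts as about the same, and going from the gas phase to the SMD (solvation model based on density) continuum model of acetonitrile at B3LYP-D3(BJ)/def2-SVP, in electronic energy, moves the barrier, counted from the reactant at its lowest located minimum, by 0.2 kcal/mol, which counts as about the same. For the second, going from the gas phase to a conductor-like polarizable continuum model of toluene at B3LYP-D3(BJ)/def2-SVP, in electronic energy, moves the barrier, counted from the reactant at its lowest located minimum, by 0.1 kcal/mol, which counts as about the same, and going from the gas phase to the SMD (solvation model based on density) continuum model of toluene at B3LYP-D3(BJ)/def2-SVP, in electronic energy, moves the barrier, counted from the reactant at its lowest located minimum, by 0.0 kcal/mol, which counts as about the same.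

Where does the step lead? The step shows a -46.4 kcal/mol reaction energy in electronic energy between the minima at the two ends of the path at B3LYP-D3(BJ)/def2-SVP in the gas phase. Its path also shows a -41.1 kcal/mol reaction energy in electronic energy between the minima at the two ends of the path at ωB97M-V/def2-TZVP//B3LYP-D3(BJ)/def2-SVP in the gas phase.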